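`CC[C@@H]1[C@@H](C)[C@@H:4]2[N:1]=[N:3][C@H:5]1[CH:9]=[N:8]2>>CC[C@@H]1[C@@H](C)[CH:4]=[N:8][CH:9]=[CH:5]1.[N:3]#[N:1]`

`C[C@@H]1[C@@H](C=O)[C@@H:5]2[CH:9]=[N:8][C@H:4]1[N:1]=[N:3]2>>C[C@@H]1[C@@H](C=O)[CH:5]=[CH:9][N:8]=[CH:4]1.[N:3]#[N:1]`

Each of the two reactions drawn here, read from left to right, is a retro-Diels-Alder loss of dinitrogen from the bridged adduct of an azine and an alkene or allene.

In both the ethyl member and the formyl member, the reactant has the same bicyclic core: the bridgehead carbons C4 and C5 are joined by three bridges of two atoms each. One bridge is the doubly bonded nitrogen pair, with N1 on C4 and N3 on C5. The second is a carbon-nitrogen double bond, with N8 on C4 and C9 on C5. The third is a saturated pair of carbons, each bearing one substituent. The same two bonds break in both reactions: C5-N3 and N1-C4. No new bond forms between atoms that were apart. N3-N1 rises to a triple bond, and this pair of atoms leaves as dinitrogen. C4-N8 rises to a double bond, N8-C9 drops to a single bond, and C5-C9 rises to a double bond. The other product is a ring of six members, one of them nitrogen, with two double bonds. The saturated carbon bonded to C4 bears a methyl group in both members. The one change lies on the saturated carbon bonded to C5: the ethyl member has an ethyl group there, the formyl member a formyl group. This group stands next to C5, an atom that loses a bond.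

The energies at both levels rest on the geometries optimised at B3LYP-D3(BJ)/def2-SVP; the zero of both barriers is the reactant at its lowest located minimum; which barrier is the lower is said only for gaps over 1.0 kcal/mol; the barriers are given in electronic energy, in the gas phase. At B3LYP-D3(BJ)/def2-SVP the barrier is 8.3 kcal/mol for the ethyl member and 7.4 kcal/mol for the formyl member; at 0.9 kcal/mol apart the two are too close to call. For the ethyl member the barrier at ωB97M-V/def2-TZVP is 11.8 kcal/mol, for the formyl member it is 10.7 kcal/mol; between the two lies a gap of 1.1 kcal/mol, the formyl member being the lower. The change from B3LYP-D3(BJ)/def2-SVP to ωB97M-V/def2-TZVP moves the ethyl member's barrier by +3.5 kcal/mol and the formyl member's by +3.3 kcal/mol; taken as the formyl member's barrier less the ethyl member's, the gap is -0.9 kcal/mol at B3LYP-D3(BJ)/def2-SVP and -1.1 kcal/mol at ωB97M-V/def2-TZVP, a move of 0.2 kcal/mol. For the 416 pairs counted in this class, which 385 reactions make up, a gap moves by 0.2 kcal/mol in the median where a barrier moves by 3.4 kcal/mol (sizes alone), and by 0.4 kcal/mol or less in eight pairs of ten; of the 71 pairs with a called gap at B3LYP-D3(BJ)/def2-SVP the order is the same at ωB97M-V/def2-TZVP for 56, the other way round for none and too close to call for 15; this pair is one of those counted. Turning to a further pair of the class, the estimate of the gap at ωB97M-V/def2-TZVP is the gap at B3LYP-D3(BJ)/def2-SVP, to within 0.4 kcal/mol in eight cases of ten; a single barrier is another matter: its median move, 3.4 kcal/mol, is at least twice the gap's, 0.2 kcal/mol; the 0.4 kcal/mol comes from the spread of the gaps' moves and says nothing of the error of either level. The gap of this pair moves by 0.2 kcal/mol, which lies within the 0.4 kcal/mol that covers eight cases of ten; too close to call at B3LYP-D3(BJ)/def2-SVP, the pair's order is called at ωB97M-V/def2-TZVP: the formyl member has the lower barrier.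

How often such an estimate holds was counted on some computed cases of the class; for further cases it may hold less often.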